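Which groups sit on or next to the reacting atoms in `CN(C)C(=O)C[N+:6]([B-:4](F)(F)[CH2:9][CH:7]=[CH2:3])=[CH2:5]>>CN(C)C(=O)C[N:6]([B:4](F)F)[CH2:5][CH2:3][CH:7]=[CH2:9]`? N6 carries a formal positive charge and stands in a double bond to C5, a methylene end. N6 also bears B4 and a methylene group that leads to the dimethylamide group. B4 carries a formal negative charge and holds two fluorines, N6 and C9. C9 is the methylene carbon of the allyl group, and the double bond of that group joins C7 to the terminal methylene carbon C3.

The step drawn here, read from left to right, is a transfer of the allyl group from boron to the imine carbon within the adduct of an allylborane with an imine, over a ring of six, giving an aminoborane.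

Which bonds change, and between which atoms? C3-C5 forms, joining the terminal carbon of the allyl double bond to the imine carbon, and C9-B4 breaks. C7-C9 rises to a double bond, C3-C7 drops to a single bond, and N6-C5 drops to a single bond.

What is new in the product, `[CH2:9]=[CH:7][CH2:3][CH2:5][N:6](CC(=O)N(C)C)[B:4](F)F`? N6 now bears a four-carbon chain, running through C5, C3 and C7 to C9, that ends in the new double bond. B4 now bears two fluorines and N6, and the formal charges on both atoms are gone.

Electronic energies in the gas phase, barriers from the reactant at its lowest located minimum; both levels on geometries from B3LYP-D3(BJ)/def2-SVP.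

This step's barrier is 5.9 kcal/mol at M06-2X/def2-TZVP and 6.9 kcal/mol at ωB97M-V/def2-TZVP: it moves by +1.0 kcal/mol.

In its class 192 steps are computed alike, median move +0.9 kcal/mol; the middle eight tenths reach from +0.5 kcal/mol to +1.2 kcal/mol: this step lies inside that span.

On a next step computed alike the M06-2X/def2-TZVP barrier and the class's median together estimate the barrier that ωB97M-V/def2-TZVP would give, allowance 0.4 kcal/mol: it held in eight of ten or more of these steps.

If nothing is added, this step's barrier at M06-2X/def2-TZVP is 1.0 kcal/mol off the one at ωB97M-V/def2-TZVP; the sum with the median, 6.8 kcal/mol, is 0.1 kcal/mol off, within the allowance.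

This step is one of the 192 steps counted.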